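Which bonds change in the step `CCC[CH2:7][OH:3].CCOC[CH:1]=[O:8]>>CCC[CH:7]=[O:3].CCOC[CH2:1][OH:8]`, and what does its barrier say for a further step of the same class? The step drawn here, read from left to right, is an uncatalysed transfer of two hydrogens from an alcohol to a carbonyl group. Two bonds have to form, H7-C1 and H3-O8, and two have to break, H7-C7 and O3-H3. The alcohol `CCC[CH2:7][OH:3]` is an unbranched chain of four carbons that ends in C7, and C7 bears O3, H7, a second hydrogen and the remaining three-carbon chain; H3 is bonded to O3. The partner `CCOC[CH:1]=[O:8]` is an aldehyde: C1 bears O8 through a double bond, one hydrogen and a methylene group, and that methylene group is joined to an ether oxygen with an ethyl group on it. H7 passes from C7 to C1, and H3 passes from O3 to O8. C7-O3 rises to a double bond in the product `CCC[CH:7]=[O:3]`, an aldehyde with C7 as its carbonyl carbon. C1-O8 drops to a single bond in the product `CCOC[CH2:1][OH:8]`, an alcohol in which C1 bears the former H7 and O8 bears the former H3. All four species are neutral as drawn. No structure was relaxed in a solvent model: each such model acts on the gas-phase geometries as they are; barriers are told in electronic energy, at B3LYP-D3(BJ)/def2-SVP; every barrier is taken from the separated molecules. In the gas phase this step's barrier is 15.9 kcal/mol; in a conductor-like polarizable continuum model of toluene it is 17.3 kcal/mol; that makes a shift of +1.4 kcal/mol. Across the 249 steps counted in this class, eight of ten shifts lie from +1.0 kcal/mol to +1.7 kcal/mol, around a median of +1.4 kcal/mol; this step is one of the counted; it lies within that span. When a further step of the class is taken up, add 1.4 kcal/mol to its barrier in the gas phase to estimate the one in the conductor-like model of toluene, the margin being 0.4 kcal/mol (so far does the span reach from its median); the margin is on the shift alone, not on how true the continuum model is. Put to this step, the rule gives 15.9 kcal/mol plus 1.4 kcal/mol, or 17.3 kcal/mol: to the tenth the barrier computed in the conductor-like model of toluene; the barrier in the gas phase, left as it is, lies 1.4 kcal/mol from the value computed in the conductor-like model of toluene. With the geometries unchanged, a better level, ωB97M-V/def2-TZVP, gives this step a gas-phase barrier of 25.5 kcal/mol.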